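`CO[C:4](=[O:2])[CH2:7][NH:6]C`

Let us put the bonds on the board. O2-H6 forms. C7-C4 breaks, and N6-H6 breaks too. That is the whole list of bonds made and lost, so we have one new bond and two broken ones.

Now the molecule. We start from `CO[C:4](=[O:2])[CH2:7][NH:6]C`. C4 is the ester carbon, O2 its carbonyl oxygen, C7 the methylene next to it, and N6 the amine nitrogen that carries a methyl group and H6. The hydrogen leaves nitrogen and lands on the carbonyl oxygen while the carbon chain comes apart between the methylene and the ester carbon. Two fragments result: `C[O+]=[C-:4][OH:2]`, which keeps C4, O2 and now H6, and `C[N:6]=[CH2:7]`, in which N6-C7 rises to a double bond. In the drawing of the oxygen-bearing fragment C4-O2 drops to a single bond, the bond from C4 to the methoxy oxygen rises to a double bond, and C4 carries a formal negative charge beside that positively charged oxygen.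

At the saddle point the reacting atoms form a ring of five: H6, O2, C4, C7 and N6. We go round it once with the pen and every bond that forms or breaks lies on that ring.

The saddle point and the minima on both sides were optimised at B3LYP-D3(BJ)/def2-SVP; each of the other levels is a single point on those geometries. What we want to learn is this: how far does the barrier of this one step differ from level to level? And which way does each change of level go?

Before any energy goes on the board, the convention: what follows is electronic energy at B3LYP-D3(BJ)/def2-SVP in the gas phase wherever nothing else is named, with each barrier counted from the minimum at the reactant end of the path.

We take the shifts before the barriers, beginning with the level that stands nearest in name. Here, in electronic energy in the gas phase, the change from B3LYP-D3(BJ)/def2-SVP to B3LYP/def2-SVP//B3LYP-D3(BJ)/def2-SVP moves the barrier, counted from the minimum at the reactant end of the path, by 0.1 kcal/mol, which counts as about the same. Then we turn to the remaining level, where in electronic energy in the gas phase, the change from B3LYP-D3(BJ)/def2-SVP to ωB97M-V/def2-TZVP//B3LYP-D3(BJ)/def2-SVP raises the barrier, counted from the minimum at the reactant end of the path, by 2.7 kcal/mol.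

With the shifts written down, how high is the barrier itself at each level? In the same order, on the geometries optimised at B3LYP-D3(BJ)/def2-SVP, the saddle point's and those of the minima on both sides, the barrier in electronic energy above the minimum at the reactant end of the path in the gas phase comes to 65.4 kcal/mol at B3LYP-D3(BJ)/def2-SVP, 65.3 kcal/mol at B3LYP/def2-SVP and 68.1 kcal/mol at ωB97M-V/def2-TZVP.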